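`CC(=O)[N-:2][N+:3](C)=[CH2:6].COB(OC)[C:5]#[CH:4]>>COB(OC)[C:5]1=[CH:4][CH2:6][N:3](C)[N:2]1C(C)=O`

`CC(=O)[N-:2][N+:3](C)=[CH2:6].Fc1ccc([C:5]#[CH:4])cc1>>CC(=O)[N:2]1[N:3](C)[CH2:6][CH:4]=[C:5]1c1ccc(F)cc1`

The pair shown is made of two reactions of a single class: each time, from left to right as drawn, a 1,3-dipolar cycloaddition of an azomethine imine to an alkyne.

The single change between the two structures is the group on C5: a dimethoxyboryl group in the dimethoxyboryl member, a 4-fluorophenyl group in the 4-fluorophenyl member. The left-hand side of each member holds two separate molecules. One is the azomethine imine, identical in both members: an open chain of N2, N3 and C6, with an acetyl group and a formal negative charge on N2, a methyl group and a formal positive charge on N3, and C6 as a methylene end double-bonded to N3. The other is a terminal alkyne, with its hydrogen on C4 and the changed group on C5. The right-hand side of each member holds one neutral molecule, a five-membered ring running N2, N3, C6, C4, C5. Two bonds are new there: C6-C4 forms and N2-C5 forms. C6-N3 drops to a single bond. C4-C5 is triple on the left and double on the right. The two formal charges are gone. On both sides the changed group sits directly on C5, an atom whose bonds change: on the left C5 is an alkyne carbon, on the right a ring carbon bonded to N2 and C4. In the dimethoxyboryl member boron is the atom bonded to C5, with the two methoxy groups on boron. In the 4-fluorophenyl member a ring carbon is bonded to C5, and the fluorine stands further off, at the opposite ring position.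

Structures are not part of the comparison: reactants and products are the gas-phase ones in both media; lower means further towards the negative; at 1.0 kcal/mol or less apart, two reaction energies are too close to call; neither the kind of energy nor the level changes: each number is an electronic reaction energy at B3LYP-D3(BJ)/def2-SVP; right-hand side less left-hand side, taken between the separate, relaxed molecules of the two sides: that is either member's reaction energy.

The reaction energies in the gas phase are -62.7 kcal/mol (the dimethoxyboryl member) and -62.6 kcal/mol (the 4-fluorophenyl member): a difference of 0.1 kcal/mol, too close to call.

The dimethoxyboryl member has a reaction energy of -57.6 kcal/mol in a conductor-like polarizable continuum model of acetonitrile, the 4-fluorophenyl member one of -58.7 kcal/mol; the difference comes to 1.1 kcal/mol, and the lower value belongs to the 4-fluorophenyl member.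

The difference, the 4-fluorophenyl member's reaction energy less the dimethoxyboryl member's, is itself a reaction energy: that of a formal exchange, the 4-fluorophenyl member's reaction run forwards and the dimethoxyboryl member's run backwards.

The shifts from the gas phase to the conductor-like model of acetonitrile are +5.1 kcal/mol (the dimethoxyboryl member) and +3.9 kcal/mol (the 4-fluorophenyl member); the difference reads +0.1 kcal/mol in the gas phase and -1.1 kcal/mol in the conductor-like model of acetonitrile and so changes by 1.2 kcal/mol.

For this class the count runs over 79 pairs, which draw on 92 reactions: a pair's difference changes by a median of 0.7 kcal/mol, against 5.1 kcal/mol for a reaction energy alone, both as sizes; in eight pairs out of ten the change is 1.6 kcal/mol or less; 55 pairs can be ranked in the gas phase, and in the conductor-like model of acetonitrile the ranking is unchanged in 52, reversed in none and lost, as too close, in 3; the pairs counted for the class include this pair.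

Looking ahead to the next pair of this class, carry the difference in the gas phase over unchanged; eight times out of ten the difference in the conductor-like model of acetonitrile lies within 1.6 kcal/mol of that; in 52 of the 55 ranked pairs the lower member stays the same; single reaction energies are shifted at least twice as much, 5.1 kcal/mol against 0.7 kcal/mol in the median; the counts compare one setting with the other and give no verdict on the continuum model.

This pair: a change of 1.2 kcal/mol in the difference, within the 1.6 kcal/mol that covers eight pairs in ten; no ranking can be given in the gas phase; in the conductor-like model of acetonitrile the 4-fluorophenyl member is the lower.

How often such an estimate holds was counted on some computed cases of the class; for further cases it may hold less often.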